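In `CC(=O)OC[C:1]1=[C:7](C)[CH2:4][N:9]=[N:8][CH2:6]1>>CC(=O)OC[C:1]([C:7](C)=[CH2:4])=[CH2:6].[N:9]#[N:8]`, the bonds that have to be broken are C4-N9 and C6-N8, the two carbon-nitrogen bonds of a six-membered ring. The ring runs C1, C7, C4, N9, N8, C6, with the ester side chain on C1 and a methyl group on C7. No two unconnected atoms have to be joined: what is made here is made out of bonds already present. C4-C7 rises to a double bond. C1-C6 rises to a double bond. C7-C1 drops to a single bond. N8 and N9 stay joined and leave as dinitrogen, their double bond turned into a triple bond. The step drawn here, read from left to right, is a retro-Diels-Alder loss of dinitrogen from a 3,6-dihydropyridazine to a diene.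

The saddle point of this step and the minima on both sides were optimised at B3LYP-D3(BJ)/def2-SVP in the gas phase. The other two levels here, B3LYP/6-31G(d) and PBE0-D3(BJ)/def2-TZVP, are single points on those structures. How high is the barrier to losing dinitrogen? How far does that number differ from level to level? And what does the reaction energy come to at each of the three? Here, energies are given in electronic energy at B3LYP-D3(BJ)/def2-SVP in the gas phase, unless something else is named, and a barrier is counted from the reactant at its lowest located minimum.

Two single points stand beside the geometry's own level, and the shifts come ahead of the barriers. Set against B3LYP-D3(BJ)/def2-SVP, B3LYP/6-31G(d)//B3LYP-D3(BJ)/def2-SVP moves the barrier, counted from the reactant at its lowest located minimum, by 0.1 kcal/mol, which counts as about the same, both in electronic energy in the gas phase. The remaining level carries another functional name and another basis set. Set against B3LYP-D3(BJ)/def2-SVP, PBE0-D3(BJ)/def2-TZVP//B3LYP-D3(BJ)/def2-SVP raises the barrier, counted from the reactant at its lowest located minimum, by 3.1 kcal/mol, both in electronic energy in the gas phase. Now the barriers themselves, with the geometry's own level at the head of the list. Keeping the structures of the saddle point and of the minima on both sides as B3LYP-D3(BJ)/def2-SVP gave them, the barrier in electronic energy above the reactant at its lowest located minimum in the gas phase is 11.4 kcal/mol at B3LYP-D3(BJ)/def2-SVP, 11.6 kcal/mol at B3LYP/6-31G(d) and 14.6 kcal/mol at PBE0-D3(BJ)/def2-TZVP.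

The reaction energies remain, with the ring on one side and the open chain and dinitrogen on the other. The step has a reaction energy of -28.7 kcal/mol in electronic energy between the separate, relaxed molecules of the two sides at B3LYP-D3(BJ)/def2-SVP in the gas phase. Next comes a reaction energy of -31.4 kcal/mol in electronic energy between the separate, relaxed molecules of the two sides at B3LYP/6-31G(d)//B3LYP-D3(BJ)/def2-SVP in the gas phase. Last stands a reaction energy of -25.2 kcal/mol in electronic energy between the separate, relaxed molecules of the two sides at PBE0-D3(BJ)/def2-TZVP//B3LYP-D3(BJ)/def2-SVP in the gas phase. Outside that comparison, ωB97M-V/def2-TZVP, which benchmarks usually find more accurate, gives this step a reaction energy of -34.5 kcal/mol on the same geometries.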